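`Fc1cc(F)cc([C:4]2=[C:6](C(F)(F)F)[CH2:9][N:7]=[N:8][CH2:2]2)c1`

Start with the groups. C2 and C9 are both methylene carbons, C2 bonded to N8 and C4, C9 bonded to N7 and C6. C4 and C6 bear no hydrogen: C4 carries a phenyl ring with two fluorines, both meta to C4, and C6 carries a trifluoromethyl group. N7 and N8 carry no substituent beyond their ring bonds, and no formal charge appears anywhere in the drawings. The reaction as drawn: `Fc1cc(F)cc([C:4]2=[C:6](C(F)(F)F)[CH2:9][N:7]=[N:8][CH2:2]2)c1>>Fc1cc(F)cc([C:4]([C:6](C(F)(F)F)=[CH2:9])=[CH2:2])c1.[N:7]#[N:8]`. The step drawn here, read from left to right, is a retro-Diels-Alder loss of dinitrogen from a 3,6-dihydropyridazine to a diene.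

The reactant `Fc1cc(F)cc([C:4]2=[C:6](C(F)(F)F)[CH2:9][N:7]=[N:8][CH2:2]2)c1` has one six-membered ring of four carbons and two nitrogens, with two double bonds drawn in it, N7-N8 and C4-C6. Two bonds break: C9-N7 and C2-N8. These are the two links between the nitrogen pair and the carbon frame, and once both are gone the pair is a molecule of its own, dinitrogen `[N:7]#[N:8]`, with N7-N8 drawn triple. On the carbon side, C9-C6 rises to a double bond, C4-C2 rises to a double bond, and C6-C4 drops to a single bond. The other product, `[CH2:2]=[C:4]([C:6](=[CH2:9])C(F)(F)F)c1cc(F)cc(F)c1`, is the diene: an open chain of four carbons in the order C2, C4, C6, C9, with a methylene end at each terminus.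

The geometries are those optimised in the gas phase, and a solvent model enters by single-point energies on them; every barrier is taken from the reactant at its lowest located minimum; all barriers rest on electronic energies from B3LYP-D3(BJ)/def2-SVP. This step has a barrier of 10.4 kcal/mol in the gas phase and one of 12.2 kcal/mol in a conductor-like polarizable continuum model of acetonitrile; the shift with the change of medium is +1.8 kcal/mol. Looking at all 345 counted steps of this class, the barrier shifts by a median of +1.9 kcal/mol, in eight of ten steps by +0.8 kcal/mol to +2.3 kcal/mol; this step belongs to those counted and lies within that span. When a further step of the class is taken up, the class's rule gives that step's barrier in the conductor-like model of acetonitrile as the one in the gas phase plus 1.9 kcal/mol; the margin on that is 1.1 kcal/mol, the span's greatest distance from the median; the margin is as wide as the shift scatters in the class and says nothing of a model's accuracy; the margin of this class is larger than half of its median shift (1.1 kcal/mol against 1.9 kcal/mol): in eight of ten counted steps the barrier shifts the same way, by +0.8 kcal/mol at one end and +2.3 kcal/mol at the other. Carried out on this step, the rule gives 10.4 kcal/mol plus 1.9 kcal/mol, that is 12.3 kcal/mol, while the conductor-like model of acetonitrile gives 12.2 kcal/mol, so that 0.1 kcal/mol lies between the two, inside the margin; had nothing been added, 1.8 kcal/mol would lie between the two.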